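The forecaster thought at once of a rearrangement in which six atoms pass their bonds round a ring. The starting material is `C[Si](C)(C)[C@@H:9]([CH:6]=[CH2:3])[O:4][C:8](C)=[CH2:1]`. Reading it as drawn, O4 links two arms. On one side sits C8, which carries a methyl group and a double bond to the terminal carbon C1. On the other side sits C9, which carries the trimethylsilyl group and the vinyl unit made of C6 and C3. The product is `C[Si](C)(C)/[CH:9]=[CH:6]/[CH2:3][CH2:1][C:8](C)=[O:4]`. To get there, C1-C3 forms and O4-C9 breaks. C8-O4 rises to a double bond, giving the ketone, and C9-C6 rises to a double bond, giving the vinylsilane. C1-C8 drops to a single bond and C6-C3 drops to a single bond. The reacting atoms C1, C8, O4, C9, C6 and C3 form a ring of six atoms at the saddle point, and the shape of that ring is a boat.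

The forecaster reasoned that the boat shape would cost something over a chair. It thought the methyl group on C8 would help the growing carbonyl and ease the climb slightly. It reasoned that the silyl group on C9 should assist the cleavage of the bond to oxygen. From these effects the forecaster concluded that the barrier should sit somewhat above that of a usual chair. On geometry, the forecaster pictured an open ring in which the new carbon-carbon contact would still be long, while the carbon-oxygen bond would be clearly stretched. The forecaster judged that both distances would lie between their values at the two ends, and it inferred that the saddle point should be called central.

Now to the optimised geometry, starting with the bond that is made. The saddle point has C1-C3 at 2.51 Å at the transition state, against C1-C3 at 1.55 Å at the product end of the path. The blind forecast of 2.28 Å for C1-C3 at the transition state was 0.23 Å too short. The bond to oxygen comes next: the path starts with O4-C9 at 1.43 Å at the reactant end of the path, and the saddle point has O4-C9 at 1.99 Å at the transition state. On this second distance, the forecast of 1.95 Å for O4-C9 was 0.04 Å too short, which counts as a hit.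

Distances say where the atoms are; how much bonding is left is a separate question. A word on terms: by bond order is meant the Wiberg bond order in the IAO basis, by charge the IAO charge, at B3LYP-D3(BJ)/def2-SVP. The calculation finds a bond order of 0.25 for C1-C3 at the transition state and a bond order of 0.40 for O4-C9. Expressed as progress, C1-C3 stands at 25% of its change in bond order, and O4-C9 stands at 57% of its change in bond order. For the pair, the two forming and breaking bonds have made 41% of their change in bond order on average. As to where the saddle point lies along the way, the blind forecast that the transition state would be central holds: the transition state is central.

What remains is the height of the climb. For the energies, what follows is electronic energy at ωB97M-V/def2-TZVP on geometries from B3LYP-D3(BJ)/def2-SVP in the gas phase wherever nothing else is named, with each barrier counted from the reactant at its lowest located minimum. The reaction as a whole has a reaction energy in electronic energy between the separate, relaxed molecules of the two sides at ωB97M-V/def2-TZVP//B3LYP-D3(BJ)/def2-SVP in the gas phase that comes to -22.4 kcal/mol. The geometry method itself yields a 25.9 kcal/mol barrier in electronic energy above the reactant at its lowest located minimum at B3LYP-D3(BJ)/def2-SVP in the gas phase. The reference method gives a 32.5 kcal/mol barrier in electronic energy above the reactant at its lowest located minimum at ωB97M-V/def2-TZVP//B3LYP-D3(BJ)/def2-SVP in the gas phase. The blind forecast of 34.0 kcal/mol for the barrier in electronic energy above the reactant at its lowest located minimum at ωB97M-V/def2-TZVP//B3LYP-D3(BJ)/def2-SVP in the gas phase was 1.5 kcal/mol too high, which counts as a hit.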